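The reactant `O=[C:2]1[CH2:5]/[C:8](=C\OC(F)(F)F)[O:1]1` is a four-membered ring made of O1, C2, C5 and C8. C2 carries a carbonyl oxygen outside the ring. C5 is a methylene group. C8 carries an exocyclic double bond to a carbon that bears the trifluoromethoxy group, and O1 links C8 to C2.

Which bonds must go? The ring opens into `[CH2:5]=[C:2]=O` and `[O:1]=[C:8]=COC(F)(F)F`. C5-C8 breaks and C2-O1 breaks. C5-C2 rises to a double bond, and O1-C8 rises to a double bond. The parent ketene keeps C2 and C5; the substituted ketene keeps O1 and C8.

What would one expect from the drawing alone? The forecaster reasoned that the two breaking bonds are unequal partners. It thought that stretching the acyl-oxygen bond should be helped by the carbonyl oxygen on C2 and by the link of O1 to the enol ether unit. The forecaster judged that the carbon-carbon bond should let go only once the methylene end had taken on ketene character. The forecaster therefore pictured a path in two stages through one transition state. Two cumulated systems have to be made, so the forecaster expected a climb that costs much energy and a late transition state. The forecaster argued that such ring openings should need a high barrier.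

Before any value is read, the conventions need saying: the level is B3LYP-D3(BJ)/def2-SVP in the gas phase and the energies are given in electronic energy, unless something else is named; a barrier is counted from the minimum at the reactant end of the path. In addition, bond orders are Wiberg bond orders in the IAO basis and charges are IAO charges.

Where do the ring atoms stand near the reactant end of the path? The place to look is the pair of ring bonds that must break: 3% into the stretch of the path in which the bonds change, the electronic energy at B3LYP-D3(BJ)/def2-SVP in the gas phase stands at 18.5 kcal/mol above the minimum at the reactant end of the path; C5-C8 is 1.50 Å long (bond order 0.98), C2-O1 is 1.47 Å long (0.87).

What to look at next is the top of the energy profile, again with both ring bonds side by side. There, 50% into that stretch the energy stands at 43.8 kcal/mol; C5-C8 is 1.63 Å long (bond order 0.74), C2-O1 is 2.39 Å long (0.15).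

Where on the path is the saddle point? In the calculation, the transition state lies at 50% of the stretch of the path in which the bonds change. On its position, the blind forecast that the transition state would be late does not hold: judged by how far the bond changes have come, the transition state is central.

Do the two ring bonds go one by one? C2-O1 reaches half of its change at 28% of the stretch of the path in which the bonds change, and C5-C8 reaches half of its change at 66% of that stretch. As to the sequence, the blind forecast that C2-O1 would change before C5-C8 along the path holds: along the path C2-O1 changes before C5-C8.

How many stages does the path have? The forecast that the path would run in two stages does not hold: the path has a single stage.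

How high is the climb? The path's own level yields a barrier in electronic energy above the minimum at the reactant end of the path at B3LYP-D3(BJ)/def2-SVP in the gas phase that comes to 43.8 kcal/mol. A single-point energy on the same geometries leads to a barrier in electronic energy above the minimum at the reactant end of the path at ωB97M-V/def2-TZVP//B3LYP-D3(BJ)/def2-SVP in the gas phase that comes to 44.6 kcal/mol. Regarding the height, the blind forecast of 44.0 kcal/mol for the barrier in electronic energy above the minimum at the reactant end of the path at B3LYP-D3(BJ)/def2-SVP in the gas phase came out 0.2 kcal/mol too high, which counts as a hit.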